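Which groups sit on or next to the reacting atoms of this step, `COC(=O)[C:7]1=[CH:6][C@H:9]2[C:3](=O)[O:4][C@@H:8]1[CH:1]=[C:2]2C(C)=O>>COC(=O)[c:7]1[cH:6][cH:9][c:2](C(C)=O)[cH:1][cH:8]1.O=[C:3]=[O:4]`?

The step drawn here, read from left to right, is a retro-Diels-Alder loss of carbon dioxide from the bicyclic adduct of a 2-pyrone and an alkyne.

The bridgeheads of the bicycle are C8 and C9, and each bears one hydrogen. C9 is bonded to C3, the lactone carbonyl carbon, and C8 is bonded to O4, the lactone ring oxygen. C3 and O4 are bonded to each other and form a two-atom bridge between C8 and C9.

What links the bridgeheads besides that bridge? Two carbon bridges do, each with one double bond. In one, C7 is bonded to C8 and carries the methyl ester group, and C6 is bonded to C9 and bears a hydrogen; C6 and C7 share the double bond. In the other, C1 is bonded to C8 and bears a hydrogen, and C2 is bonded to C9 and carries the acetyl group; C1 and C2 share the double bond. These two bridges and the bridgeheads make up a six-membered carbon ring.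

Which bonds are lost? Two bonds break, C9-C3 and C8-O4, and the lactone bridge departs as carbon dioxide, in which O4-C3 rises to a double bond.

What is new in the carbon ring? It is now a benzene ring. C9-C6, C9-C2, C7-C8 and C8-C1 gain double-bond character, and C8 and C9 are now ring carbons bearing one hydrogen each.

Geometries from B3LYP-D3(BJ)/def2-SVP; on them electronic energies in the gas phase, barriers from the reactant at its lowest located minimum.

From B3LYP/def2-SVP to B3LYP-D3(BJ)/def2-SVP this step's barrier goes from 16.5 kcal/mol to 15.9 kcal/mol: by -0.6 kcal/mol.

Of its class 357 steps are computed alike: for them that move has a median of -0.4 kcal/mol, and eight of ten lie between -0.7 kcal/mol and -0.1 kcal/mol: this step lies inside that span.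

In eight of ten or more of these steps the class's median, added to the barrier at B3LYP/def2-SVP, gave the barrier at B3LYP-D3(BJ)/def2-SVP to within 0.3 kcal/mol: on a next step of the class computed alike allow for that much.

With nothing added this step's barriers at B3LYP/def2-SVP and at B3LYP-D3(BJ)/def2-SVP lie 0.6 kcal/mol apart; the sum with the median, 16.1 kcal/mol, is 0.2 kcal/mol off, within the allowance.

The 357 steps counted include this step.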